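The ring of atoms in which the bonds change holds six reacting atoms at the saddle point, and the reaction as drawn is `O[CH:4]=[O:2].O[CH2:6][CH2:1][NH2:7]>>O[CH:4]([OH:2])[CH2:6]O.[NH:7]=[CH2:1]`. A class here gathers steps in which the same bonds change; in this step a carbon-carbon bond forms, a hydrogen-oxygen bond forms, a carbon-carbon bond breaks, a hydrogen-nitrogen bond breaks, a carbon-nitrogen single bond becomes a double bond and a carbon-oxygen double bond becomes a single bond; its fellow members are steps that start from two molecules, from a public data set, recomputed here. The sorting looks at the changing bonds and at which of them share an atom, at nothing beyond in the molecules; the members hold up to 10 non-hydrogen atoms.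

Of the six atoms in that ring, C4 and O2 belong to one molecule, and H7, N7, C1 and C6 belong to the other. Formic acid, `O[CH:4]=[O:2]`, supplies C4, which carries a hydrogen and a hydroxyl group and is double-bonded to O2. Ethanolamine, `O[CH2:6][CH2:1][NH2:7]`, supplies a chain of two carbons: C6 carries a hydroxyl group and two hydrogens, C1 carries two hydrogens, and N7 is an amino nitrogen with H7 as one of its two hydrogens. The chain is cut between its carbons, where C6-C1 breaks, and C6-C4 forms. At the nitrogen N7-H7 breaks, and H7-O2 forms. C4-O2 drops to a single bond, and C1-N7 rises to a double bond. New in `O[CH2:6][CH:4](O)[OH:2]` is the carbon-carbon link between C4 and C6, and C4 now bears two hydroxyl groups and a hydrogen, one of those hydroxyl groups being O2 with the former H7. The remaining fragment is methanimine, `[NH:7]=[CH2:1]`, in which C1 is a methylene end double-bonded to N7, and N7 now bears one hydrogen.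

In this class two molecules meet at the saddle point; its barriers here are measured from the separated molecules, at B3LYP-D3(BJ)/def2-SVP, on that level's own geometries and harmonic frequencies, each gas ideal at 1 atm, 298.15 K. To reach a free energy of activation the electronic barrier is corrected for zero-point energy, for thermal enthalpy and, through minus the temperature times its change, for entropy. The electronic barrier of this step, 74.1 kcal/mol, becomes 83.5 kcal/mol in free energy: the correction amounts to +9.4 kcal/mol. Two molecules become one unit at the saddle point, so free motion turns into vibration: the entropy term alone comes to +12.0 kcal/mol. 92 steps of the class are counted: their median correction is +11.3 kcal/mol, and four of five run from +9.6 kcal/mol to +12.6 kcal/mol; this step's correction lies under that range. The rule to carry over: electronic barrier plus 11.3 kcal/mol gives the barrier in free energy, within 1.7 kcal/mol for at least four in five counted steps. Here: 74.1 kcal/mol plus 11.3 kcal/mol makes 85.4 kcal/mol, against 83.5 kcal/mol computed: 1.9 kcal/mol apart, outside the margin. With the geometries unchanged, a better level, ωB97M-V/def2-TZVP, gives this step an electronic barrier of 84.5 kcal/mol.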